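What barrier and which lengths at the transition state belong to the step `c1([c:8]([nH:3]c2ccccc2c1)=[O:5])/C=N/Cc1ccccc1.[OH2:6]>>c1ccc(cc1)C/N=C/c1[c:8]([n:3]c2c(cccc2)c1)[OH:5].[OH2:6]`?

The forecaster pictured the water bound in the pocket formed by N3-H3 and O5. What happens here is a proton shift from a nitrogen to the oxygen of the carbonyl group beside it, with water carrying the proton. The forecaster saw the structures, the bonds that change, the method and what was asked, but no number. It pictured N3 handing H3 to O6 while O6 handed H6 to O5 in one shift. The forecaster reasoned that a direct shift with no water would cost a great deal. It argued that the water relay would allow nearly linear proton transfers and would bring the barrier down. The forecaster reasoned that the carbonyl form was somewhat more stable than the hydroxy form in the gas phase. The step should therefore run slightly uphill, which would add a little to the barrier. The imine group should make N3-H3 slightly more acidic and should reduce the basicity of O5 only a little. Its effect on the barrier should be small.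

At the transition state both protons should be in flight. The forecaster expected the transfer to be somewhat asynchronous. It reasoned that O5 was a good base and would pull H6 well along. H3 should leave N3 somewhat later, because nitrogen should hold a shared proton at a longer distance. Both bonds to O6 should be stretched or partly formed, with H3-O6 slightly longer than H6-O6.

Now the calculation. The neural network potential OrbMol v2 gave both energies and geometries. The potential was fitted to ωB97M-V/def2-TZVPD. A small network taught on like steps at the potential's target DFT level corrected each electronic energy. Gas-phase electronic energy is meant, counted from the two partners' complex. The climb comes out as an activation barrier of 17.6 kcal/mol. The blind guess of 16.0 kcal/mol for the barrier lies 1.6 kcal/mol under the calculated value. This step carries an energy of reaction of 4.8 kcal/mol, from start to end of the path, the products staying together as one complex. The barrier is counted from one arrangement and conformer of the partners, and a lower one may exist.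

The geometry comes next. The bonds drawn as breaking show N3-H3 measuring 1.02 Å at the reactant end and an H6-O6 distance of 0.98 Å at the start of the path. The bonds drawn as forming show O5-H6 of length 0.98 Å at the end of the path and an H3-O6 distance of 0.98 Å at the path's product end.

Wiberg bond orders are those of GFN2-xTB. Around H3 the saddle point has a bond order of 0.45 for N3-H3 at the transition state and a bond order of 0.43 for H3-O6. Around H6 it has a bond order of 0.39 for H6-O6 and a bond order of 0.46 for O5-H6. The carbonyl group shows a bond order of 1.33 for O5-C8.

The lengths at O5 and N3 are given by an O5-H6 distance of 1.18 Å at the saddle point and an N3-H3 distance of 1.25 Å in the transition structure. At O6 the saddle point has H3-O6 at 1.25 Å at the saddle. The guess of 1.23 Å for H3-O6 is 0.02 Å shorter than the calculated value. The remaining bond at O6 comes to an H6-O6 distance of 1.26 Å in the transition structure. The guess of 1.20 Å for H6-O6 is 0.06 Å shorter than the calculated value. Zero-point energy is missing from the electronic energies, while a hydrogen moves in this step.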